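Which bonds have to be made and broken in `c1ccc(C[N+:4]([CH-:1][CH:3]=[CH2:6])=[CH2:8])cc1>>c1ccc(C[N:4]2[CH:1]=[CH:3][CH2:6][CH2:8]2)cc1`, and what barrier does the calculation give for this step?

As drawn, from left to right, this step is a 1,5-electrocyclisation of a C-vinyl azomethine ylide.

One bond has to be made, C8-C6, and no bond breaks outright; the other three changes are changes of bond order along the chain. C1-C3 rises to a double bond. N4-C8 drops to a single bond. C3-C6 drops to a single bond.

The reactant is an open chain of five atoms, C8, N4, C1, C3 and C6, with a methylene end at each terminus, and C8-C6 joins these two ends. N4 carries the formal positive charge and C1 the formal negative charge, so the molecule as a whole is neutral. N4 is bonded to three groups: a benzyl group, C1 by a single bond and C8 by a double bond. C8 bears two hydrogens. C1 bears one hydrogen and links N4 to C3. C3 bears one hydrogen and is double-bonded to C6, which bears two hydrogens. Beyond hydrogen, no substituent stands on any carbon of the chain, and the benzyl group on N4 appears unchanged on both sides. No hydrogen shifts between atoms.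

The product is a neutral five-membered ring of N4, C1, C3, C6 and C8, with C8-C6 as its new bond and C1-C3 as its one double bond. N4 now bears three single bonds and no formal charge, and C6 and C8 are methylene groups of the ring.

Counted from the reactant at its lowest located minimum: electronic energies, gas phase, geometries from B3LYP-D3(BJ)/def2-SVP throughout. Between B3LYP-D3(BJ)/def2-SVP and ωB97M-V/def2-TZVP this step's barrier moves by -1.4 kcal/mol: from 11.7 kcal/mol to 10.3 kcal/mol. Its class, 93 steps computed alike, has a median of -1.6 kcal/mol for that change, with eight of ten from -1.9 kcal/mol to -0.6 kcal/mol: this step lies inside that span. The barrier at B3LYP-D3(BJ)/def2-SVP with the class's median added came within 1.0 kcal/mol of the barrier at ωB97M-V/def2-TZVP in eight of ten or more of these steps: allow for as much on a next step of the class. This step's own sum, 10.1 kcal/mol, misses its barrier at ωB97M-V/def2-TZVP by 0.2 kcal/mol: within the allowance; taken as it is, the barrier at B3LYP-D3(BJ)/def2-SVP misses that at ωB97M-V/def2-TZVP by 1.4 kcal/mol; this step is itself among the 93 steps counted.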